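Seeing `COC(=O)[C:5](C#N)=[N+:4]=[N-:8].O=C(C(F)(F)F)[CH:7]=[CH2:3]>>COC(=O)[C@:5]1(C#N)[N:4]=[N:8][CH2:3][C@@H:7]1C(=O)C(F)(F)F`, the forecaster reasoned that the ester and the cyano group on C5 would mute the nucleophilic character of the diazo carbon.

The step drawn here, read from left to right, is a 1,3-dipolar cycloaddition of a diazo compound to an alkene. Partner A is `COC(=O)[C:5](C#N)=[N+:4]=[N-:8]`, which bears N4, C5 and N8, and partner B is `[CH2:3]=[CH:7]C(=O)C(F)(F)F`, which bears C3 and C7.

Read as drawn, N4 is the middle nitrogen of the diazo group, bonded to both C5 and N8. On the other molecule, C7 bears the ketone with its trifluoromethyl group, and C3 is the methylene end of the alkene. Two bonds form, C5-C7 and N8-C3, and a ring of five atoms closes. C5-N4 drops to a single bond, and C7-C3 drops to a single bond. In the product, C5 is a ring carbon that still holds the ester and the cyano group, and its four bonds all go to carbon or nitrogen.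

The forecaster mistook N8 for the more nucleophilic end of partner A, which in a diazo compound is the carbon, and reasoned that C3 would be the electrophilic site of partner B. The forecaster argued that both partners are poor in electrons, and that the frontier orbitals should therefore match less well than in a normal-demand case. The barrier above the complex of the two partners was expected to carry the price of that poorer match. The forecaster expected N8-C3 to be the shorter forming bond at the transition state, since it would join the supposed nucleophilic end, the nitrogen, to the most electrophilic carbon. C5-C7 should be the longer one, since it would link two substituted carbons and C5 would become quaternary. The forecaster concluded from those lengths that the transition state should be central.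

Turning to the calculation, the path has a single stage. For the energies that follow, unless something else is named, barriers are counted from the complex of the two partners and given in free energy (low modes after Grimme, 1 M), in the gas phase, at ωB97M-V/def2-TZVP//B3LYP-D3(BJ)/def2-SVP.

The first thing a chemist wants to know is the height of the climb. On the geometries optimised at B3LYP-D3(BJ)/def2-SVP, the saddle point's and those of the minima on both sides, the barrier in free energy (low modes after Grimme, 1 M) above the complex of the two partners in the gas phase comes to 22.7 kcal/mol at B3LYP-D3(BJ)/def2-SVP, 23.8 kcal/mol at B3LYP/6-31G(d), 23.6 kcal/mol at M06-2X/6-31G(d), 26.3 kcal/mol at ωB97X-D/6-311+G(d,p) and 25.9 kcal/mol at ωB97M-V/def2-TZVP. The blind forecast of 24.0 kcal/mol for the barrier in free energy (low modes after Grimme, 1 M) above the complex of the two partners at ωB97M-V/def2-TZVP//B3LYP-D3(BJ)/def2-SVP in the gas phase proved 1.9 kcal/mol too low, which counts as a hit.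

What waits beyond the saddle point? The path closes with a -13.3 kcal/mol reaction energy at ωB97M-V/def2-TZVP//B3LYP-D3(BJ)/def2-SVP in the gas phase, in free energy (low modes after Grimme, 1 M), between the minima at the two ends of the path.

How much reshaping do the two molecules need on the way up? Bending partner A into its saddle-point shape comes with an electronic distortion energy of partner A of 26.6 kcal/mol at B3LYP-D3(BJ)/def2-SVP in the gas phase. Partner B, bent in its turn, comes with an electronic distortion energy of partner B of 9.9 kcal/mol at B3LYP-D3(BJ)/def2-SVP in the gas phase. Against these costs stands an electronic interaction energy of -25.1 kcal/mol between the two distorted partners at the transition state at B3LYP-D3(BJ)/def2-SVP in the gas phase.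

Now to the two new bonds, taken one at a time. For the carbon-carbon closure, the optimised structures show C5-C7 at 2.32 Å at the transition state and C5-C7 at 1.57 Å at the product end of the path. The blind forecast of 2.50 Å for C5-C7 at the transition state proved 0.18 Å too long. The nitrogen-carbon closure comes with N8-C3 at 1.95 Å and N8-C3 at 1.47 Å at the product end of the path. On this second bond, the blind forecast of 2.20 Å for N8-C3 at the transition state proved 0.25 Å too long.

For the electron count at the saddle point, bond orders are Wiberg bond orders in the IAO basis and charges are IAO charges, at B3LYP-D3(BJ)/def2-SVP. In that structure, the bond order of N8-C3 at the transition state, 0.49, is larger than that of C5-C7, 0.30. The bonds inherited from the two partners show C5-N4 with a bond order of 1.18 at the transition state, C7-C3 with a bond order of 1.40 and N4-N8 with a bond order of 2.24. Between the two molecules, partner A has given up 0.05 e of charge at the transition state, and partner B has taken up 0.05 e of charge at the transition state.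

How far have the new bonds travelled on their way to the ring? C5-C7 has made 33% of its change in bond order at the transition state, and N8-C3 has made 49% of its change in bond order. On average the two forming bonds stand at 41% of their change in bond order. The blind forecast that the transition state would be central holds: the transition state is central.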